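A: The forecaster saw the drawn reaction, `CCc1oc2c(OC)ncc(C(Nc3nc[n:2]cc3C#N)=O)c2c1.[CH3:4][Cl:7]>>C(=O)(c1c2c(c(OC)nc1)oc(c2)CC)Nc1c(c[n+:2](cn1)[CH3:4])C#N.[Cl-:7]`, and it was told which bonds change, the level and the medium. It saw no number of the calculation.

B: What can be read off that drawing?

A: N2 is one of the two nitrogens in a six-membered ring. That ring also carries the cyano group and the amide nitrogen. C4 is the methyl carbon of the chloromethane. N2-C4 forms and C4-Cl7 breaks, and the product bears a positive charge on N2 beside a chloride anion.

B: Name the step.

A: As drawn, the step is a displacement of halide from an alkyl halide by the ring nitrogen of a pyridine-type ring.

B: How did the forecaster rate N2 as the attacking atom?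

A: The forecaster judged N2 a weak nucleophile. It reasoned that the second ring nitrogen and the cyano group would pull electron density away. It expected only some donation back from the amide group.

B: And the charges on the two partners?

A: The forecaster reasoned that two neutral partners forming an ion pair would be an unfavourable separation of charge. It expected the fused ring framework and the amide to absorb some of that charge. The forecaster concluded that the barrier should be raised by the weak nucleophile and the separation of charge.

B: What geometry should come of that?

A: The forecaster inferred that both factors should give a product-like transition state. It expected C4-Cl7 to be stretched beyond its normal length. It expected N2-C4 to be short but clearly longer than the finished bond.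

B: Now the calculation. On what footing?

A: Gas-phase electronic energy is meant, counted from the complex of both partners, unless said otherwise. The neural network potential OrbMol v2 produced both geometries and energies.

B: How high is the climb?

A: The computed step has a barrier of 39.7 kcal/mol; the blind forecast of 34.0 kcal/mol for the barrier proved 5.7 kcal/mol too low. The path began from one starting conformer.

B: What is the angle at C4?

A: The computed structure has N2-C4-Cl7 at 179° in the transition state.

B: How far have the two bonds changed?

A: The charges and the Wiberg bond orders were computed with GFN2-xTB. The saddle point carries N2-C4 with a bond order of 0.51 in the transition structure and C4-Cl7 with a bond order of 0.40.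

B: Give me the lengths, N2-C4 to begin with.

A: The product has an N2-C4 distance of 1.51 Å in the path's last minimum. Next comes N2-C4 measuring 1.82 Å at the saddle point; the forecast of 1.90 Å for N2-C4 was 0.08 Å too long.

B: And C4-Cl7?

A: The reactant has C4-Cl7 at 1.78 Å at the start of the path. Beside that stands C4-Cl7 measuring 2.40 Å at the saddle point. The guess of 2.45 Å for C4-Cl7 turned out 0.05 Å too long. The potential was trained to match ωB97M-V/def2-TZVPD.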